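A: In `COC(=O)C[C@:6]12[C@@H](C)C[C@H:2]([N:5]=[N:1]1)[N:4]=[N:9]2>>COC(=O)C[C:6]1=[N:1][N:5]=[CH:2]C[C@@H]1C.[N:4]#[N:9]` two bonds have to break, C6-N9 and N4-C2, and no new pair of atoms is joined.

B: And the bonds that stay?

A: C6-N1 rises to a double bond, and so does C2-N5, while N5-N1 drops to a single bond. N9-N4 rises to a triple bond and leaves as `N#N`. The ring of `COC(=O)C[C:6]1=[N:1][N:5]=[CH:2]C[C@@H]1C` holds six atoms: C6, N1, N5, C2 and two further carbons, one of which bears the methyl group. The side chain with the ester group stays on C6.

B: What class of step is that?

A: The step drawn here, read from left to right, is a retro-Diels-Alder loss of dinitrogen from the bridged adduct of an azine and an alkene or allene.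

B: Where do the structures come from, how high is the saddle point above the reactant, and how much does that number depend on the level?

A: The saddle point and the minima on both sides were optimised at B3LYP-D3(BJ)/def2-SVP, and every other level here is a single point on those geometries. The setting, unless another is named: electronic energy, B3LYP-D3(BJ)/def2-SVP, the gas phase, with a barrier measured from the reactant at its lowest located minimum.

B: What comes out at the level of the geometries?

A: The calculation finds a barrier of 10.1 kcal/mol at B3LYP-D3(BJ)/def2-SVP in the gas phase, in electronic energy, above the reactant at its lowest located minimum. For the two sides it gives a -32.0 kcal/mol reaction energy at B3LYP-D3(BJ)/def2-SVP in the gas phase, in electronic energy, between the separate, relaxed molecules of the two sides.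

B: Keep those geometries and take B3LYP/6-31G(d). What then?

A: The step carries a barrier of 9.6 kcal/mol at B3LYP/6-31G(d)//B3LYP-D3(BJ)/def2-SVP in the gas phase, in electronic energy, above the reactant at its lowest located minimum. The two sides stand at a -36.2 kcal/mol reaction energy at B3LYP/6-31G(d)//B3LYP-D3(BJ)/def2-SVP in the gas phase, in electronic energy, between the separate, relaxed molecules of the two sides. Going from B3LYP-D3(BJ)/def2-SVP to B3LYP/6-31G(d)//B3LYP-D3(BJ)/def2-SVP, in electronic energy in the gas phase, moves the barrier, counted from the reactant at its lowest located minimum, by 0.5 kcal/mol: the two values count as about the same.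

B: And with M06-2X/6-31G(d)?

A: Here the step has a barrier of 12.5 kcal/mol at M06-2X/6-31G(d)//B3LYP-D3(BJ)/def2-SVP in the gas phase, in electronic energy, above the reactant at its lowest located minimum. The reaction comes with a -32.2 kcal/mol reaction energy at M06-2X/6-31G(d)//B3LYP-D3(BJ)/def2-SVP in the gas phase, in electronic energy, between the separate, relaxed molecules of the two sides. Going from B3LYP-D3(BJ)/def2-SVP to M06-2X/6-31G(d)//B3LYP-D3(BJ)/def2-SVP, in electronic energy in the gas phase, raises the barrier, counted from the reactant at its lowest located minimum, by 2.4 kcal/mol.

B: Which values belong to ωB97X-D/6-311+G(d,p)?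

A: The saddle point lies at a barrier of 13.4 kcal/mol at ωB97X-D/6-311+G(d,p)//B3LYP-D3(BJ)/def2-SVP in the gas phase, in electronic energy, above the reactant at its lowest located minimum. For the two sides the computed value is a -34.7 kcal/mol reaction energy at ωB97X-D/6-311+G(d,p)//B3LYP-D3(BJ)/def2-SVP in the gas phase, in electronic energy, between the separate, relaxed molecules of the two sides. Going from B3LYP-D3(BJ)/def2-SVP to ωB97X-D/6-311+G(d,p)//B3LYP-D3(BJ)/def2-SVP, in electronic energy in the gas phase, raises the barrier, counted from the reactant at its lowest located minimum, by 3.3 kcal/mol.

B: One basis set remains for that functional: what does ωB97X-D/def2-TZVP give?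

A: The step shows a barrier of 13.3 kcal/mol at ωB97X-D/def2-TZVP//B3LYP-D3(BJ)/def2-SVP in the gas phase, in electronic energy, above the reactant at its lowest located minimum. The reaction has a -36.3 kcal/mol reaction energy at ωB97X-D/def2-TZVP//B3LYP-D3(BJ)/def2-SVP in the gas phase, in electronic energy, between the separate, relaxed molecules of the two sides. Going from B3LYP-D3(BJ)/def2-SVP to ωB97X-D/def2-TZVP//B3LYP-D3(BJ)/def2-SVP, in electronic energy in the gas phase, raises the barrier, counted from the reactant at its lowest located minimum, by 3.2 kcal/mol.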